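`CC[C:6]#[N+:9][O-:5].CS[CH:1]=[CH2:3]>>CC[C:6]1=[N:9][O:5][C@@H:1](SC)[CH2:3]1`

`Fc1cccc([C:6]#[N+:9][O-:5])c1.CS[CH:1]=[CH2:3]>>CS[C@H:1]1[O:5][N:9]=[C:6](c2cccc(F)c2)[CH2:3]1`

The two reactions shown share their class: either one, taken from left to right as drawn, is a 1,3-dipolar cycloaddition of a nitrile oxide to an alkene.

The ethyl member and the 3-fluorophenyl member have the same alkene on the left-hand side, `[CH2:3]=[CH:1]SC`, in which C1 carries the methylsulfanyl group and is double-bonded to the terminal methylene carbon C3. Its partner in each case is a nitrile oxide with the chain C6, N9, O5: C6 is triple-bonded to N9, N9 carries a formal positive charge and O5 a formal negative charge. The right-hand side of each reaction is a single neutral molecule with a five-membered ring made up of C6, N9, O5, C1 and C3. Two new bonds stand there: C6-C3 forms and O5-C1 forms. C3-C1 drops to a single bond, and the triple bond C6-N9 is replaced by a double bond. The formal charges on N9 and O5 are gone. The one group that is changed is the group on C6: ethyl in the ethyl member, 3-fluorophenyl in the 3-fluorophenyl member. On both sides it is bonded directly to C6, an atom whose bonds change, which on the right-hand side is a ring carbon. The fluorine of the 3-fluorophenyl group stands further off, meta to the ring carbon attached to C6.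

Lower means further towards the negative; at 1.0 kcal/mol or less apart, two reaction energies are too close to call; the reaction energies compared are electronic ones, from the single level B3LYP-D3(BJ)/def2-SVP; for both members the reaction energy is taken between the separate, relaxed molecules of the two sides, right-hand side less left-hand side; the same structures, those optimised in the gas phase, are used in both media.

The reaction energies in the gas phase are -44.6 kcal/mol (the ethyl member) and -45.5 kcal/mol (the 3-fluorophenyl member): too close to call, the difference being 0.9 kcal/mol.

In a conductor-like polarizable continuum model of toluene, -44.2 kcal/mol is computed as the reaction energy of the ethyl member, -45.5 kcal/mol as that of the 3-fluorophenyl member; the difference comes to 1.3 kcal/mol, and the lower value belongs to the 3-fluorophenyl member.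

The difference, the 3-fluorophenyl member's reaction energy less the ethyl member's, is what a formal exchange would cost or give: the 3-fluorophenyl member's reaction forwards together with the ethyl member's backwards.

The step from the gas phase to the conductor-like model of toluene changes the reaction energy of the ethyl member by +0.4 kcal/mol and that of the 3-fluorophenyl member by 0.0 kcal/mol: the difference goes from -0.9 kcal/mol to -1.3 kcal/mol, a change of 0.4 kcal/mol.

The count for this class covers 865 pairs built from 961 reactions: this change of medium shifts a reaction energy by 0.4 kcal/mol and the difference within a pair by 0.3 kcal/mol, median sizes; in eight pairs out of ten the difference changes by at most 0.7 kcal/mol; ranking is possible in the gas phase for 624 pairs: in the conductor-like model of toluene the ranking comes out the same in 589, opposite in none, too close to call in 35; this pair is one of the pairs counted for the class.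

If a pair is a new one of this class, estimate the difference in the conductor-like model of toluene by the one in the gas phase; eight times out of ten the two lie within 0.7 kcal/mol; in 589 of the 624 ranked pairs the lower member stays the same; one reaction energy alone shifts by 0.4 kcal/mol in the median, more than the 0.3 kcal/mol of a difference but short of double; the 0.7 kcal/mol reflects how the differences scatter, not how accurate the continuum model is.

The rule, applied to this pair, misses by 0.4 kcal/mol, within the 0.7 kcal/mol allowed; in the gas phase no lower member can be named, while in the conductor-like model of toluene the 3-fluorophenyl member lies lower.

How often such an estimate holds was counted on some computed cases of the class; for further cases it may hold less often.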